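Which bonds break and which change their order when `N#Cc1ccc([C@@H:3]2[CH2:7][C:6](=O)[O:1]2)cc1>>N#Cc1ccc([CH:3]=[CH2:7])cc1.O=[C:6]=[O:1]` is read from left to right?

The step drawn here, read from left to right, is a loss of carbon dioxide from a beta-lactone ([2+2] cycloreversion to an alkene).

C7-C6 and C3-O1 are the two bonds that break, and both belong to the four-membered ring of the lactone, whose ring atoms run C3, C7, C6, O1. One molecule, the lactone `N#Cc1ccc([C@@H:3]2[CH2:7][C:6](=O)[O:1]2)cc1`, gives two, the alkene `[CH2:7]=[CH:3]c1ccc(C#N)cc1` and carbon dioxide `O=[C:6]=[O:1]`. C7-C3 rises to a double bond and becomes the vinyl group of the alkene, a styrene with a cyano group at the para position. O1-C6 rises to a double bond. C6 carries a carbonyl oxygen outside the ring and bears no hydrogen, and it leaves with its two oxygens as carbon dioxide. C3 is the ring carbon bonded to O1; it bears one hydrogen and the benzene ring, and it is a stereocentre in the lactone, drawn with one configuration. The cyano group stands on the benzene ring para to C3. C7 is a methylene group between C3 and C6.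

Nothing was optimised in a solvent model: the gas-phase geometries are kept, and the energy in such a model is computed on them as they are; barriers are told in electronic energy, at B3LYP-D3(BJ)/def2-SVP; as its zero a barrier has the reactant at its lowest located minimum. The barrier of this step is 34.0 kcal/mol in the gas phase, 29.5 kcal/mol in a conductor-like polarizable continuum model of acetonitrile; the shift with the change of medium is -4.5 kcal/mol. Across the 172 steps counted in this class, the shift of the barrier has -4.1 kcal/mol as its median and -6.8 kcal/mol to -0.6 kcal/mol as the span of eight in ten; this step belongs to those counted and lies within that span. Turning to a further step of this class, its barrier in the gas phase less 4.1 kcal/mol stands for the one in the conductor-like model of acetonitrile, in most cases within 3.5 kcal/mol, the span's greatest distance from the median; the margin speaks of the shift alone and leaves open whether the continuum model is right; more than half of the median shift is margin here (3.5 kcal/mol of 4.1 kcal/mol): the direction carries to a further step, the size much less so. On the present step 34.0 kcal/mol less 4.1 kcal/mol comes out at 29.9 kcal/mol, beside 29.5 kcal/mol computed in the conductor-like model of acetonitrile; the gap, 0.4 kcal/mol, lies inside the margin; had nothing been taken off, 4.5 kcal/mol would lie between the two.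

How often such an estimate holds was counted on some computed cases of the class; for further cases it may hold less often.

With the geometries unchanged, a better level, ωB97M-V/def2-TZVP, gives this step a gas-phase barrier of 41.2 kcal/mol.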